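Picture somebody who is handed only the two drawings. The forecaster thought at once of a thermal ring closure of a conjugated chain of four carbons. Look at the open molecule `C/[C:2](O)=[C:3](O)\[C:1](N)=[CH:6]/N` yourself. The chain runs C2, C3, C1, C6, with a double bond at each end of it. C2 carries a methyl group and a hydroxyl group, C3 a hydroxyl group, C1 an amino group, and C6 an amino group and a hydrogen. What has to happen to reach `C[C@@:2]1(O)[C:3](O)=[C:1](N)[C@@H:6]1N`? The two ends of the chain must meet: C2-C6 forms, and a four-membered ring is drawn with its one double bond between C3 and C1.

How high would the climb be? The forecaster reasoned that the hydroxyl and amino groups feed the open chain and steady the starting molecule more than the saddle point. It reasoned that the groups on C2 and C6 would add some cost while the two ends twist toward each other. The barrier was therefore expected to lie slightly above that of the unsubstituted closure.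

And the look of the saddle point? The forecaster assumed that the closure costs energy, since the ring was thought to give up the extended conjugation. A saddle point close to the product should come out of that, with the two ends already turned. The new bond was expected at the shorter end of the range that the forecaster pictured for closures of this kind.

Now to the computed path, starting with geometry. At the top of the path the reacting atoms form a ring of four atoms, and the optimised structure has C2-C6 at 2.22 Å at the transition state. On that distance, the forecast of 2.15 Å for C2-C6 is 0.07 Å shorter than the calculated value and counts as a hit. For scale, the finished ring shows C2-C6 at 1.60 Å at the product end of the path.

How far have the bonds come at that point? One convention is needed: bond orders are Wiberg bond orders in the IAO basis and charges are IAO charges, at B3LYP-D3(BJ)/def2-SVP. The new contact shows a bond order of 0.44 for C2-C6 at the transition state, and the middle bond of the chain a bond order of 1.42 for C3-C1. The two former double bonds show a bond order of 1.23 for C3-C2 and a bond order of 1.24 for C1-C6. Measured along its own change, C2-C6 stands at 47% of its change in bond order, and along the path the bonds change in one stage. As for where the saddle point stands, the blind forecast that the transition state would be late does not hold: the transition state is central.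

That leaves the energies, and again a convention comes in: unless something else is named, an energy here is an electronic energy at ωB97M-V/def2-TZVP on geometries from B3LYP-D3(BJ)/def2-SVP in the gas phase, and a barrier is counted from the minimum at the reactant end of the path. Between the open chain and the ring the calculation finds a reaction energy of 3.1 kcal/mol in electronic energy between the minima at the two ends of the path at ωB97M-V/def2-TZVP//B3LYP-D3(BJ)/def2-SVP in the gas phase. What does the closure cost at its top? The computed path has a barrier of 43.7 kcal/mol in electronic energy above the minimum at the reactant end of the path at ωB97M-V/def2-TZVP//B3LYP-D3(BJ)/def2-SVP in the gas phase. The blind forecast of 40.0 kcal/mol for the barrier in electronic energy above the minimum at the reactant end of the path at ωB97M-V/def2-TZVP//B3LYP-D3(BJ)/def2-SVP in the gas phase lies 3.7 kcal/mol under the calculated value.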